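The ethoxy member: `[CH3:6][OH:4].CCOC(C)(C)[CH:2]=[O:3]>>[CH2:6]=[O:4].CCOC(C)(C)[CH2:2][OH:3]`. The 3-chlorophenyl member: `[CH3:6][OH:4].CC(C)(c1cccc(Cl)c1)[CH:2]=[O:3]>>[CH2:6]=[O:4].CC(C)(c1cccc(Cl)c1)[CH2:2][OH:3]`. One class holds both reactions shown: taken from left to right as drawn, either one is an uncatalysed transfer of two hydrogens from an alcohol to a carbonyl group.

Both members have methanol on the left-hand side, with H6 on C6 and H4 on O4. Beside it stands an aldehyde in each member: C2 is double-bonded to O3 and attached to a carbon that bears two methyl groups and one further group. On the right-hand side of each reaction stand formaldehyde, built from C6 and O4, and a primary alcohol, with the former H6 on C2 and the former H4 on O3. The right-hand side has two bonds that the left-hand side lacks, H6-C2 and H4-O3, while H6-C6 and O4-H4 are gone. C2-O3 drops to a single bond, and C6-O4 rises to a double bond. The one group that is changed is the third substituent on the carbon attached to C2: an ethoxy group in the ethoxy member, bonded through its oxygen, and a 3-chlorophenyl group in the 3-chlorophenyl member, bonded through a ring carbon, with the chlorine meta to that bond. The carbon that carries this group stands next to C2. The group itself stands further off on both sides of the reaction, its attached atom two bonds from C2.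

Neither the kind of energy nor the medium changes: each number is an electronic reaction energy in the gas phase; a reaction energy is, for both members, the difference between the separate, relaxed molecules of the two sides, left-hand side subtracted from right-hand side; lower means further towards the negative; at 1.0 kcal/mol or less apart, two reaction energies are too close to call; reactants and products keep the structures optimised at B3LYP-D3(BJ)/def2-SVP, at whichever level their energy is computed. The reaction energies at M06-2X/def2-TZVP are 2.8 kcal/mol (the ethoxy member) and 4.5 kcal/mol (the 3-chlorophenyl member): a difference of 1.7 kcal/mol, and the ethoxy member lies lower. At ωB97M-V/def2-TZVP, 2.6 kcal/mol is computed as the reaction energy of the ethoxy member, 4.3 kcal/mol as that of the 3-chlorophenyl member; the two differ by 1.7 kcal/mol, with the ethoxy member the lower. The difference, the 3-chlorophenyl member's reaction energy less the ethoxy member's, is what a formal exchange would cost or give: the 3-chlorophenyl member's reaction forwards together with the ethoxy member's backwards. From M06-2X/def2-TZVP to ωB97M-V/def2-TZVP, -0.2 kcal/mol is the shift of the ethoxy member's reaction energy and -0.2 kcal/mol that of the 3-chlorophenyl member's: the difference stays at +1.7 kcal/mol, the same to the tenth. From 225 reactions of this class 249 pairs were formed and counted: 0.2 kcal/mol is the median size of a difference's change, 0.2 kcal/mol that of a reaction energy's shift; in eight pairs out of ten the change is 0.4 kcal/mol or less; of 154 pairs with a lower member at M06-2X/def2-TZVP, that member is still the lower at ωB97M-V/def2-TZVP in 150, the other one in none, and the call is too close in 4; that count includes this pair. For one more pair from the class, take the difference as it stands at M06-2X/def2-TZVP and use that value at ωB97M-V/def2-TZVP: eight pairs out of ten stay within 0.4 kcal/mol; the lower member stays the lower in 150 of 154 pairs that can be ranked; single reaction energies are shifted no more than differences in this class: 0.2 kcal/mol against 0.2 kcal/mol in the median; what is measured is the change of level, not the error of either level. In this pair the difference is the same to the tenth at both settings, within the rule's 0.4 kcal/mol; and the ethoxy member keeps the lower reaction energy from M06-2X/def2-TZVP to ωB97M-V/def2-TZVP.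

How often such an estimate holds was counted on some computed cases of the class; for further cases it may hold less often.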